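`Fc1c(F)c(F)c([C:4]2=[C:3](Cl)[C:6](=[O:7])[C:9](=[O:1])[O:10]2)c(F)c1F`

The two structures differ in one group, the group on C4: `[O:1]=[C:9]1[O:10][C:4](c2c(F)c(F)c(F)c(F)c2F)=[C:3](Cl)[C:6]1=[O:7]` carries pentafluorophenyl there, and `CC(=O)c1ccc([C:4]2=[C:3](Cl)[C:6](=[O:7])[C:9](=[O:1])[O:10]2)cc1` carries 4-acetylphenyl. Both rings undergo the same step. O10-C9 and C9-C6 break, and C9 leaves with O1 as carbon monoxide. No bond to C4 forms or breaks, but C4 is joined directly to O10, one end of a breaking bond.

What does exchanging this group do to the barrier? Does the exchange reach both breaking bonds, or one of them? And where does the step end in each case?

Take the barrier to begin with. Barriers are counted from the reactant at its lowest located minimum; unless something else is named they are given in electronic energy, in the gas phase, at ωB97M-V/def2-TZVP//B3LYP-D3(BJ)/def2-SVP. In the calculation, from the 4-acetylphenyl member to the pentafluorophenyl member the barrier in electronic energy above the reactant at its lowest located minimum at ωB97M-V/def2-TZVP//B3LYP-D3(BJ)/def2-SVP in the gas phase goes down by 3.4 kcal/mol, from 32.6 kcal/mol to 29.2 kcal/mol.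

Now the transition states, bond by bond. The bond orders are of Wiberg's kind, in the IAO basis, at B3LYP-D3(BJ)/def2-SVP. Of the two breaking bonds, O10-C9 has its oxygen attached to C4, the carbon that bears the group. How long is this bond in each member, and how far has it changed? The two members are about the same in the O10-C9 distance and the share of its change in bond order that O10-C9 has made, all at the transition state.

That leaves C9-C6, the other bond to the departing carbon. How long is it in each member? C9-C6 at the transition state of the pentafluorophenyl member, 2.09 Å, is shorter than that bond at the transition state of the 4-acetylphenyl member, 2.15 Å. And how far has its bond order moved? The share of its change in bond order that C9-C6 has made at the transition state of the pentafluorophenyl member, 60%, is smaller than that at the transition state of the 4-acetylphenyl member, 66%.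

How do the two breaking bonds stand to each other within one transition state? At the transition state of the 4-acetylphenyl member, C9-C6 is less advanced than O10-C9, and at the transition state of the pentafluorophenyl member, C9-C6 is less advanced than O10-C9. Where does this point lie on the way from ring to products? The transition state is late in both members.

The step ends with carbon monoxide and an open chain, `[O:7]=[C:6]=[C:3](Cl)[C:4](=[O:10])c1c(F)c(F)c(F)c(F)c1F` for the pentafluorophenyl member and `CC(=O)c1ccc([C:4](=[O:10])[C:3](Cl)=[C:6]=[O:7])cc1` for the 4-acetylphenyl member. In each chain, O10 remains on C4, and C6 carries O7. How do the two ends compare? The reaction energy in electronic energy between the separate, relaxed molecules of the two sides at ωB97M-V/def2-TZVP//B3LYP-D3(BJ)/def2-SVP in the gas phase for the pentafluorophenyl member, 17.1 kcal/mol, is lower than that for the 4-acetylphenyl member, 20.1 kcal/mol.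

And the two barriers with the method that gave the geometries? The barrier in electronic energy above the reactant at its lowest located minimum at B3LYP-D3(BJ)/def2-SVP in the gas phase for the 4-acetylphenyl member, 35.0 kcal/mol, is higher than that for the pentafluorophenyl member, 30.1 kcal/mol.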